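`CC[C:5]#[N+:1][CH2-:4].C1CC1[N:7]=[CH2:2]`

An ethyl group sits on C5 and a cyclopropyl group on N7 in the reaction `CC[C:5]#[N+:1][CH2-:4].C1CC1[N:7]=[CH2:2]>>CC[C:5]1=[N:1][CH2:4][N:7](C2CC2)[CH2:2]1`. The step drawn here, read from left to right, is a 1,3-dipolar cycloaddition of a nitrile ylide to an imine. The ylide is a chain of three heavy atoms: C5 is triple-bonded to N1, and N1 is bonded to C4, a methylene end. As drawn, C4 carries the formal negative charge and N1 the formal positive one, while C5 has no hydrogen on it. The imine offers two reacting atoms: N7 is double-bonded to C2, a methylene end. Two bonds form: C5-C2 joins the substituted end of the ylide to the carbon of the imine, and C4-N7 joins the methylene end of the ylide to the imine nitrogen. C2-N7 drops to a single bond. New in the product is a five-membered ring of C5, N1, C4, N7 and C2, with a ring double bond between C5 and N1 in place of the triple bond; N7 now bears three carbons. Electronic energies in the gas phase, barriers from the separated molecules; both levels on geometries from B3LYP-D3(BJ)/def2-SVP. At B3LYP-D3(BJ)/def2-SVP this step's barrier is 2.9 kcal/mol, at B3LYP-D3(BJ)/def2-TZVP 4.6 kcal/mol: a move by +1.7 kcal/mol. The median move among 31 steps of its class computed alike is +1.8 kcal/mol; eight of ten of those steps lie between +1.3 kcal/mol and +2.7 kcal/mol: this step lies inside that span. Take what B3LYP-D3(BJ)/def2-SVP gives for the barrier of a next step computed alike, add the class's median, and the result estimates the B3LYP-D3(BJ)/def2-TZVP barrier within an allowance of 0.9 kcal/mol: it held in eight of ten or more of these steps. Taken as it is, this step's barrier at B3LYP-D3(BJ)/def2-SVP misses the one at B3LYP-D3(BJ)/def2-TZVP by 1.7 kcal/mol; the sum comes to 4.7 kcal/mol with the median, 0.1 kcal/mol away: within the allowance. This step is one of the 31 steps counted.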